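How high is the barrier when the thienyl group walks from boron to palladium? Here is the step from my notes: `[Pd+:6](<-[OH:2][B-:5](O)([c:3]1sccc1)O)(<-[P:4](C1CCCCC1)(c1ccccc1-c1c(cccc1OC)OC)C1CCCCC1)[c:1]1[n+](c(c(C(=O)O)cc1)N)[O-]>>[Pd:6](<-[OH:2][B:5](O)O)([c:1]1ccc(c([n+]1[O-])N)C(=O)O)([c:3]1cccs1)<-[P:4](c1c(-c2c(OC)cccc2OC)cccc1)(C1CCCCC1)C1CCCCC1`

The step is the transmetalation of an aryl boronate to palladium. All the numbers below come from one calculation. The calculation used OrbMol v2, a neural network potential. The drawing puts a positive charge on Pd6 and a negative one on B5. On Pd6 sit C1 of the pyridine oxide ring, which also carries an amino group and a carboxylic acid, and O2, a hydroxyl oxygen that gives both electrons to the metal while staying on boron. The phosphine is dimethoxybiphenylyl dicyclohexylphosphine, bound through P4. B5 holds O2, two further hydroxyl groups and C3 of the thienyl ring. C3 leaves B5 for Pd6. This is one step of the cycle, from a complex taken as formed.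

The forecaster, working from the drawing alone, took Pd6 as a cationic, roughly T-shaped centre with C1 opposite O2, and sent C3 to the site opposite P4, open or only weakly filled by the flank of the biaryl. With O2 bridging to boron, it reasoned, the thienyl group starts nearby and no ligand has to leave. It judged that the electron-rich C3 and the stretched carbon-boron bond of the anionic borate should shift readily to an electron-poor metal, helped by the withdrawing pyridine oxide ring on C1. It counted the main penalty as placing C3 opposite P4, both strong donors, with some crowding from the cyclohexyl groups, and it settled on a modest barrier, though not a tiny one. At the saddle point it pictured a ring of Pd6, O2, B5 and C3, with boron beginning to flatten and the transfer early to central. For the product it saw a full square-planar metal, neutral trigonal boron held through O2 and the gas-phase charge separation gone, all clearly downhill, partly offset by weaker donation from the neutral oxygen.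

Now the calculation. The scale is gas-phase electronic energy, and a barrier counts from the first minimum, where nothing else is named. The search returns a saddle point 7.3 kcal/mol above the start in electronic energy, along with a free energy barrier of 7.2 kcal/mol (298 K, Grimme). Only one starting conformer was followed. The forecast of 13.0 kcal/mol for the barrier was 5.7 kcal/mol too high. Counted from the start, the final form is 11.6 kcal/mol lower in electronic energy. The free energy of the step comes to -11.8 kcal/mol. On end minus start the forecaster said -14.0 kcal/mol, which is 2.4 kcal/mol too low. The second minimum faces a barrier of 18.9 kcal/mol in electronic energy for the way back.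

On to the geometry. At the transition state the four atoms on Pd6 pair off, C3 across from P4 and O2 across from C1. The angle P4-Pd6-C3 is 173° at the transition state and 178° in the second minimum. Pd6-C3 reads 2.11 Å at the transition state, against 2.31 Å in the first minimum and 2.03 Å in the second minimum. On the forming bond the forecaster said 2.25 Å, which is 0.14 Å too long. In the first minimum C3-B5 is 1.66 Å, at the transition state 1.98 Å. The guess for the breaking bond, 1.88 Å, lay 0.10 Å too short. The angle Pd6-C3-B5 goes from 89° in the first minimum to 81° at the transition state. B5-O2 is 1.55 Å in the first minimum, 1.48 Å at the transition state and 1.40 Å in the second minimum. Last, the bystanders on the metal. Pd6-P4 is 2.30 Å in the first minimum, 2.34 Å at the transition state and 2.39 Å in the second minimum. Pd6-C1 moves from 1.95 Å through 1.96 Å at the transition state to 1.95 Å. The potential mimics ωB97M-V/def2-TZVPD.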